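The bonds to be made in `CC(=O)[CH:1]=[N+:6]=[N-:5].C[C:3](C)=[CH:8]C1CC1>>CC(=O)[C@H:1]1[N:6]=[N:5][C@H:8](C2CC2)[C:3]1(C)C` are C1-C3 and N5-C8. C1-N6 drops to a single bond, and C3-C8 drops to a single bond. C1 carries the carbonyl group, C3 carries two methyl groups, and C8 carries a cyclopropyl ring. The atoms C1, N6, N5, C8 and C3 close a ring of five atoms in the drawn product.

The step drawn here, read from left to right, is a 1,3-dipolar cycloaddition of a diazo compound to an alkene.

How high is the barrier to making C1-C3 and N5-C8? Is that height one number, or does it depend on the kind of energy, the level of theory and the medium chosen? A single saddle point lies behind every answer below.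

The setting, unless another is named: electronic energy, ωB97M-V/def2-TZVP//B3LYP-D3(BJ)/def2-SVP, the gas phase, with a barrier measured from the separated molecules. The calculation finds a 22.2 kcal/mol barrier at ωB97M-V/def2-TZVP//B3LYP-D3(BJ)/def2-SVP in the gas phase, in electronic energy, above the separated molecules.

What becomes of this figure once nuclear motion and thermal terms are counted, and what does the standard state do? Zero-point energy is the vibrational energy that a molecule keeps even in its lowest vibrational state. Counting it brings a 23.6 kcal/mol barrier at ωB97M-V/def2-TZVP//B3LYP-D3(BJ)/def2-SVP in the gas phase, in electronic energy with zero-point energy, above the separated molecules. Next in the sequence comes a 22.9 kcal/mol barrier at ωB97M-V/def2-TZVP//B3LYP-D3(BJ)/def2-SVP in the gas phase, in enthalpy, above the separated molecules. The harmonic treatment of free energy yields a 37.0 kcal/mol barrier at ωB97M-V/def2-TZVP//B3LYP-D3(BJ)/def2-SVP in the gas phase, in free energy (harmonic, 1 atm), above the separated molecules. Treating the low modes after Grimme yields a 37.7 kcal/mol barrier at ωB97M-V/def2-TZVP//B3LYP-D3(BJ)/def2-SVP in the gas phase, in free energy (low modes after Grimme, 1 atm), above the separated molecules. Changing the standard state yields a 35.1 kcal/mol barrier at ωB97M-V/def2-TZVP//B3LYP-D3(BJ)/def2-SVP in the gas phase, in free energy (harmonic, 1 M), above the separated molecules. With both treatments in place, the barrier stands at a 35.8 kcal/mol barrier at ωB97M-V/def2-TZVP//B3LYP-D3(BJ)/def2-SVP in the gas phase, in free energy (low modes after Grimme, 1 M), above the separated molecules. For comparison, at B3LYP-D3(BJ)/def2-SVP in the gas phase, free energy (low modes after Grimme, 1 M) in place of electronic energy raises the barrier, counted from the separated molecules, by 13.6 kcal/mol.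

What happens when the structures stay as they are and only the method for the energy is changed? In this case, one set of structures, the saddle point and the minima on both sides as optimised at B3LYP-D3(BJ)/def2-SVP, gives a barrier in electronic energy above the separated molecules in the gas phase of 17.8 kcal/mol at B3LYP-D3(BJ)/def2-SVP, 27.3 kcal/mol at B3LYP/6-31G(d), 24.5 kcal/mol at M06-2X/def2-TZVP, 21.7 kcal/mol at ωB97X-D/6-311+G(d,p) and 22.2 kcal/mol at ωB97M-V/def2-TZVP. Measured against the geometry's own method, from B3LYP-D3(BJ)/def2-SVP to B3LYP/6-31G(d)//B3LYP-D3(BJ)/def2-SVP the barrier, counted from the separated molecules, rises by 9.5 kcal/mol; both barriers are in electronic energy in the gas phase. Likewise, from B3LYP-D3(BJ)/def2-SVP to M06-2X/def2-TZVP//B3LYP-D3(BJ)/def2-SVP the barrier, counted from the separated molecules, rises by 6.7 kcal/mol; both barriers are in electronic energy in the gas phase. In the same comparison, from B3LYP-D3(BJ)/def2-SVP to ωB97X-D/6-311+G(d,p)//B3LYP-D3(BJ)/def2-SVP the barrier, counted from the separated molecules, rises by 3.9 kcal/mol; both barriers are in electronic energy in the gas phase.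

What does a continuum medium do to the barrier? Two media were examined, each with two models. For the polar nitrile, going from the gas phase to a conductor-like polarizable continuum model of acetonitrile at B3LYP-D3(BJ)/def2-SVP, in electronic energy, raises the barrier, counted from the separated molecules, by 1.6 kcal/mol. The second model of that medium is also on hand: going from the gas phase to the SMD (solvation model based on density) continuum model of acetonitrile at B3LYP-D3(BJ)/def2-SVP, in electronic energy, raises the barrier, counted from the separated molecules, by 1.5 kcal/mol. For the aromatic medium, going from the gas phase to a conductor-like polarizable continuum model of toluene at B3LYP-D3(BJ)/def2-SVP, in electronic energy, moves the barrier, counted from the separated molecules, by 0.9 kcal/mol: the two values count as about the same. Its second model completes the set: going from the gas phase to the SMD (solvation model based on density) continuum model of toluene at B3LYP-D3(BJ)/def2-SVP, in electronic energy, raises the barrier, counted from the separated molecules, by 1.4 kcal/mol.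

And where does the step lead once the saddle point is passed? The step has a reaction energy of -14.3 kcal/mol at B3LYP-D3(BJ)/def2-SVP in the gas phase, in electronic energy, between the minima at the two ends of the path. It also has a reaction energy of -23.8 kcal/mol at ωB97M-V/def2-TZVP//B3LYP-D3(BJ)/def2-SVP in the gas phase, in electronic energy, between the minima at the two ends of the path.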